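Student: How high is the barrier when `NC(=O)C/N=C\O` closes to the bicycle `NC12CN1C(O)O2`, and how near did a forecast made from the drawings alone come?

Tutor: Let us begin with what the forecaster could see. It had the two structures, the list of bonds that change, the method and the medium. It saw no energy, no distance and no geometry of the saddle point.

The drawings themselves say a good deal. In the labelled reaction `N[C:4](C/[N:3]=[CH:1]\O)=[O:9]>>N[C:4]12C[N:3]1[CH:1](O)[O:9]2` the imine nitrogen N3 is separated from the amide carbon C4 by one methylene group. C4-N3 forms, and this closes a ring of three atoms. C1-O9 forms, and this closes a ring of four atoms made of C1, N3, C4 and O9. The two rings share the C4-N3 edge. C4-O9 drops to a single bond and C1-N3 drops to a single bond. The amino group stays on C4 and the hydroxyl group stays on C1.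

From this the forecaster reasoned toward a height. It reasoned that two pi bonds would be traded for two sigma bonds in small rings, so the product should be strongly destabilized. The forecaster argued that a thermal closure between two pi systems of this type would be electronically disfavoured. The forecaster thought that the short tether would keep the two pairs of atoms from a relaxed approach. It expected no help from the amino group on C4, and it expected only slight help from the hydroxyl group on C1. The barrier was therefore expected to be very high.

On the look of the saddle point, the forecaster reasoned that a product so costly should have a transition state that resembles it. The forecaster held that attack of the N3 lone pair on C4 would be the more natural nucleophilic event. So C4-N3 was expected to be the shorter partial bond, and C1-O9 was expected to be the longer one. Both were expected to be longer than finished single bonds.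

Now to the calculation, geometry before energy. At the saddle point, where the reacting atoms form a ring of four, the calculation gives lengths of 1.91 Å for C4-N3 and 1.53 Å for C1-O9 at the transition state. For scale, the closed bicycle shows a C4-N3 distance of 1.51 Å at the product end of the path and a C1-O9 distance of 1.45 Å. A word on definitions: bond orders are Wiberg bond orders in the IAO basis and charges are IAO charges, at B3LYP-D3(BJ)/def2-SVP. By that measure, the bond order of C4-N3 at the transition state, 0.42, is smaller than that of C1-O9, 0.74. In terms of progress, C4-N3 has covered 49% of the way to its product bond order at the transition state, and C1-O9 has covered 83% of the way to its product bond order. As for the sequence, along the path C4-N3 lags behind C1-O9, and the path has a single stage.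

For the energies a convention is needed: energies are given in electronic energy at ωB97M-V/def2-TZVP//B3LYP-D3(BJ)/def2-SVP in the gas phase, unless something else is named, and a barrier is counted from the minimum at the reactant end of the path. The calculation gives a barrier of 61.9 kcal/mol in electronic energy above the minimum at the reactant end of the path at ωB97M-V/def2-TZVP//B3LYP-D3(BJ)/def2-SVP in the gas phase. For the step as a whole it gives a reaction energy of 53.4 kcal/mol in electronic energy between the minima at the two ends of the path at ωB97M-V/def2-TZVP//B3LYP-D3(BJ)/def2-SVP in the gas phase.

That leaves the verdicts, item by item. On the height: the blind forecast of 58.0 kcal/mol for the barrier in electronic energy above the minimum at the reactant end of the path at ωB97M-V/def2-TZVP//B3LYP-D3(BJ)/def2-SVP in the gas phase came out 3.9 kcal/mol too low. On the place of the saddle point along the path: the blind forecast that the transition state would be late holds: this is a late transition state. On the bond to nitrogen: the blind forecast of 1.75 Å for C4-N3 at the transition state came out 0.16 Å too short. On the bond to oxygen: the forecast of 1.90 Å for C1-O9 came out 0.37 Å too long.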